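When people quote the barrier of a step like this one, which number do they actually mean?

Let us begin with the drawing, `C[C:7]#[N+:1][N-:4]/[CH:2]=[N:9]/CC#N>>C[c:7]1[n:1][n:4][cH:2][n:9]1CC#N`. C7 carries a methyl group and is triple-bonded to N1, which bears the positive formal charge. N1 is joined to N4, which bears the negative formal charge. N4 is joined to C2, a carbon with one hydrogen, and C2 is double-bonded to N9. N9 carries the cyanomethyl group. As drawn, from left to right, this step is a ring closure of an N-imidoyl nitrile imine to a 4H-1,2,4-triazole. The new bond C7-N9 forms. The product holds a five-membered ring.

So there are two things to ask. How high is the saddle point on the way to that ring? And how far does its height depend on what we choose to count?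

What follows is electronic energy at ωB97M-V/def2-TZVP on geometries from B3LYP-D3(BJ)/def2-SVP in the gas phase, with each barrier counted from the minimum at the reactant end of the path, wherever nothing else is named. On that footing, the calculation gives the step a barrier that comes to 4.9 kcal/mol in electronic energy above the minimum at the reactant end of the path at ωB97M-V/def2-TZVP//B3LYP-D3(BJ)/def2-SVP in the gas phase.

Now walk through the kinds of energy, one at a time. The walk begins with a barrier that comes to 4.3 kcal/mol in electronic energy with zero-point energy above the minimum at the reactant end of the path at ωB97M-V/def2-TZVP//B3LYP-D3(BJ)/def2-SVP in the gas phase. Next comes a barrier that comes to 3.8 kcal/mol in enthalpy above the minimum at the reactant end of the path at ωB97M-V/def2-TZVP//B3LYP-D3(BJ)/def2-SVP in the gas phase.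

The free energy of activation is the free-energy gap between the saddle point and the starting minimum, the quantity that enters the rate of a step. For this saddle point, the computed value is a barrier that comes to 5.0 kcal/mol in free energy (harmonic, 1 atm) above the minimum at the reactant end of the path at ωB97M-V/def2-TZVP//B3LYP-D3(BJ)/def2-SVP in the gas phase. Treating the low modes differently yields a barrier that comes to 4.8 kcal/mol in free energy (low modes after Grimme, 1 atm) above the minimum at the reactant end of the path at ωB97M-V/def2-TZVP//B3LYP-D3(BJ)/def2-SVP in the gas phase. Switching the standard state leaves a barrier that comes to 5.0 kcal/mol in free energy (harmonic, 1 M) above the minimum at the reactant end of the path at ωB97M-V/def2-TZVP//B3LYP-D3(BJ)/def2-SVP in the gas phase on one route and a barrier that comes to 4.8 kcal/mol in free energy (low modes after Grimme, 1 M) above the minimum at the reactant end of the path at ωB97M-V/def2-TZVP//B3LYP-D3(BJ)/def2-SVP in the gas phase on the other.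

The same walk can be repeated with the energies that belong to the geometries themselves. Here, going from electronic energy to electronic energy with zero-point energy at B3LYP-D3(BJ)/def2-SVP in the gas phase moves the barrier, counted from the minimum at the reactant end of the path, by 0.6 kcal/mol: the two values count as about the same. Taking the next stop, going from electronic energy to enthalpy at B3LYP-D3(BJ)/def2-SVP in the gas phase lowers the barrier, counted from the minimum at the reactant end of the path, by 1.1 kcal/mol. At the free-energy stop, going from electronic energy to free energy (harmonic, 1 atm) at B3LYP-D3(BJ)/def2-SVP in the gas phase moves the barrier, counted from the minimum at the reactant end of the path, by 0.1 kcal/mol: the two values count as about the same. At the end of that walk, going from electronic energy to free energy (low modes after Grimme, 1 M) at B3LYP-D3(BJ)/def2-SVP in the gas phase moves the barrier, counted from the minimum at the reactant end of the path, by 0.1 kcal/mol: the two values count as about the same.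

Now keep the geometries and change the level instead. The barrier in electronic energy above the minimum at the reactant end of the path in the gas phase, always with the saddle point and the minima on both sides as optimised at B3LYP-D3(BJ)/def2-SVP, comes to 6.6 kcal/mol at B3LYP-D3(BJ)/def2-SVP, 7.0 kcal/mol at B3LYP/6-31G(d), 5.6 kcal/mol at B3LYP-D3(BJ)/6-31G(d), 6.4 kcal/mol at B3LYP-D3(BJ)/def2-TZVP and 4.9 kcal/mol at ωB97M-V/def2-TZVP. In one comparison, with B3LYP-D3(BJ)/def2-SVP as the reference, B3LYP/6-31G(d)//B3LYP-D3(BJ)/def2-SVP moves the barrier, counted from the minimum at the reactant end of the path, by no more than 0.4 kcal/mol, in electronic energy in the gas phase: the two values count as about the same. In the other, with B3LYP-D3(BJ)/def2-SVP as the reference, B3LYP-D3(BJ)/def2-TZVP//B3LYP-D3(BJ)/def2-SVP moves the barrier, counted from the minimum at the reactant end of the path, by no more than 0.2 kcal/mol, in electronic energy in the gas phase: the two values count as about the same.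

Where does the step lead? The ring closure shows a -48.4 kcal/mol reaction energy in electronic energy between the minima at the two ends of the path at B3LYP-D3(BJ)/def2-SVP in the gas phase. It has a -54.6 kcal/mol reaction energy in electronic energy between the minima at the two ends of the path at ωB97M-V/def2-TZVP//B3LYP-D3(BJ)/def2-SVP in the gas phase.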